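Notes to self on the four-ring closure of `C[C:6](C)=[N:8][CH:9]=[C:7]=N` to `[H]/N=[C:7]1/[CH:9]=[N:8][C:6]1(C)C`.

Start from what is drawn. C6 carries two methyl groups and is double-bonded to N8. N8 is singly bonded to C9, which bears one hydrogen. C9 is double-bonded to C7, and C7 is in turn double-bonded to a terminal nitrogen that bears a hydrogen. C7 therefore sits in the middle of two cumulated double bonds. The chain C6, N8, C9, C7 has four atoms, so joining its ends gives a four-membered ring, and the reacting atoms form a ring of four at the transition state as well.

The bond changes are these. C6-C7 forms. C6-N8 drops to a single bond. C9-N8 rises to a double bond. C9-C7 drops to a single bond. The exocyclic double bond from C7 to the terminal nitrogen is drawn double on both sides. In the product C6 has four single bonds, two of them to the methyl groups.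

Now the expectations from the structures alone. The forecaster reasoned that the cumulated carbon C7 should accept a new bond readily, and it reasoned that this should keep the barrier under that of an all-carbon closure. The forecaster argued that twisting the chain ends and giving up the conjugation of the cumulated system would still cost energy. The forecaster held that the small ring of the product would be costly, so it expected the closure to gain no energy. The forecaster concluded that the transition state should therefore look like the product. The forecaster expected no intermediate and no second phase on the way.

Conventions, so I do not trip later: what follows is electronic energy at B3LYP-D3(BJ)/def2-SVP in the gas phase wherever nothing else is named, with each barrier counted from the minimum at the reactant end of the path. Also, the bond orders are of Wiberg's kind, in the IAO basis.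

Walking the path from the reactant end, the thing to watch is the gap between the two chain ends. The calculation gives a point on the way up: at 26% of the stretch of the path in which the bonds change the electronic energy at B3LYP-D3(BJ)/def2-SVP in the gas phase is 34.1 kcal/mol above the minimum at the reactant end of the path, with C6-C7 at 2.26 Å (bond order 0.31).

Where is the top? By the calculation, the transition state lies at 34% of the stretch of the path in which the bonds change. The climb comes out in the calculation as a barrier of 35.2 kcal/mol in electronic energy above the minimum at the reactant end of the path at B3LYP-D3(BJ)/def2-SVP in the gas phase. A single point on the same geometry gives a barrier of 35.7 kcal/mol in electronic energy above the minimum at the reactant end of the path at ωB97M-V/def2-TZVP//B3LYP-D3(BJ)/def2-SVP in the gas phase. On the height: the blind forecast of 32.0 kcal/mol for the barrier in electronic energy above the minimum at the reactant end of the path at B3LYP-D3(BJ)/def2-SVP in the gas phase came out 3.2 kcal/mol too low.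

How far has the new bond come around there? The calculation says that C6-C7 is half changed at 40% of the stretch of the path in which the bonds change. On the position of the saddle point: the blind forecast that the transition state would be late does not hold: judged by how far the bond changes have come, the transition state is central.

Next I look at the product end of the stretch, again at the distance between C6 and C7 and at the energy that remains. The calculation finds that at 98% of the stretch of the path in which the bonds change the electronic energy at B3LYP-D3(BJ)/def2-SVP in the gas phase is 9.1 kcal/mol above the minimum at the reactant end of the path, with C6-C7 at 1.68 Å (bond order 0.87).

Last question: how many phases do the four bond changes take? On that, the blind forecast that the path would run in one stage holds: along the path the bonds change in one stage.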